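The bonds that have to be made and broken are read from the labelled step `C[Se:2]c1c(F)c(F)c(F)c(F)c1F.C[C:6](=[O:3])[O:5][OH:7]>>C[Se@:2](c1c(F)c(F)c(F)c(F)c1F)=[O:7].C[C:6]([OH:3])=[O:5]`. As drawn, from left to right, this step is an oxidation of a selenide to the selenoxide by a peracid. Two bonds form, Se2-O7 and H7-O3, and two break, O7-H7 and O7-O5. On the left stand two neutral molecules. One is methyl pentafluorophenyl selenide, whose six-membered carbon ring carries five fluorine atoms and whose selenium atom is Se2. The other is peracetic acid, with C6 as its carbonyl carbon, O3 as its carbonyl oxygen, and a peroxide chain that runs through O5 to O7, where H7 stands. On the right stand the selenoxide and acetic acid. In the selenoxide, O7 is the oxygen on Se2, and the new bond between them is drawn as a double bond. O7 has lost both of its partners from the left side, O5 and H7. Se2 has three substituents on the right where it had two on the left, and the drawing of the selenoxide marks it as a stereocentre with one definite configuration. In acetic acid, the former H7 stands on O3. C6-O3 drops to a single bond, and O5-C6 rises to a double bond. The carbonyl oxygen of acetic acid is therefore O5, the peroxide oxygen of the left side, and its hydroxyl oxygen is O3, the carbonyl oxygen of the left side. The two reaction energies told here are taken between the separate, relaxed molecules of the two sides, as the product side's energy less the reactant side's; geometries, harmonic frequencies and energies are all computed at B3LYP-D3(BJ)/def2-SVP in the gas phase; the class is one in which two molecules become two others. This step's reaction energy is -19.6 kcal/mol in electronic energy and -20.0 kcal/mol with zero-point energy: a correction of -0.4 kcal/mol. Zero-point energy is what vibrations hold even at absolute zero: the correction is the product side's zero-point energy less the reactant side's. Taking every class together, over 2,488 computed steps in which two molecules become two others, none larger than 24 non-hydrogen atoms, the corrections have their median at +1.2 kcal/mol; -0.2 kcal/mol to +1.8 kcal/mol holds four in five; for a step whose class is not counted, that gives the rule by the count of molecules: the electronic reaction energy as it stands, margin 1.8 kcal/mol. A step run backwards has the opposite correction, though, so that estimate holds only for steps like those counted. Counting this class alone, 48 steps give a median correction of -0.3 kcal/mol, four in five between -0.5 kcal/mol and -0.1 kcal/mol; the step told here stands inside that range. To estimate the reaction energy with zero-point energy of a further step of this class, take 0.3 kcal/mol off its electronic reaction energy and allow a margin of 0.2 kcal/mol (how far that range reaches from its median: at least four in five of the counted steps stay within that margin); a margin here is on the correction alone, not on the reaction energy's own accuracy; a class whose margin is over half of its median (0.2 kcal/mol on 0.3 kcal/mol) settles the correction's sign in four cases of five and leaves its size between -0.5 kcal/mol and -0.1 kcal/mol: the sign carries over, the amount does not. This step by the count of molecules: -19.6 kcal/mol unchanged, against -20.0 kcal/mol from the calculation, a gap of 0.4 kcal/mol, inside the count's margin of 1.8 kcal/mol. With the class known, -19.6 kcal/mol less 0.3 kcal/mol comes to -19.9 kcal/mol, which leaves 0.1 kcal/mol to the computed -20.0 kcal/mol, inside the class's margin of 0.2 kcal/mol; here the class's rule comes nearer.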